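Start with the drawing, `CN(C)[C@H]1[C@H](C=O)[C@@:7]2(C)[N:1]=[CH:2][C@@H:4]1[N:3]=[N:5]2>>CN(C)[C@H]1[C@H](C=O)[C:7](C)=[N:1][CH:2]=[CH:4]1.[N:3]#[N:5]`, and look at what sits on or beside the reacting atoms. C7 is a bridgehead. It carries a methyl group and is bonded to N5, to N1 and to a ring carbon that bears an aldehyde group. C4 is the other bridgehead. It carries a hydrogen and is bonded to N3, to C2 and to a ring carbon that bears a dimethylamino group. Those two substituted carbons are joined to each other, so they make up one bridge; N1 and C2 make up another, and N3 and N5 a third.

What has to change? C7-N5 breaks and N3-C4 breaks, and the pair N3 and N5 leaves as `[N:3]#[N:5]`. In the same step, N5-N3 rises to a triple bond, C7-N1 rises to a double bond, C4-C2 rises to a double bond and C2-N1 drops to a single bond, which leaves `CC1=NC=C[C@@H](N(C)C)[C@@H]1C=O`. As drawn, from left to right, this step is a retro-Diels-Alder loss of dinitrogen from the bicyclic adduct of an azine and an alkene.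

Now, you have one saddle point here, and several numbers can be quoted for it. How high is the barrier? How far does that number move when the geometries stay as they are and the level changes? What does a continuum around the molecule do to it? And where does the step end?

Take one convention to begin with: energies are given in electronic energy at ωB97M-V/def2-TZVP//B3LYP-D3(BJ)/def2-SVP in the gas phase, unless something else is named, and a barrier is counted from the reactant at its lowest located minimum. How high, then? The calculation finds a barrier in electronic energy above the reactant at its lowest located minimum at ωB97M-V/def2-TZVP//B3LYP-D3(BJ)/def2-SVP in the gas phase that comes to 9.9 kcal/mol.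

Next, hold the structures still and change only the level. What do you get? With the saddle point and the minima on both sides kept as optimised at B3LYP-D3(BJ)/def2-SVP, the barrier in electronic energy above the reactant at its lowest located minimum in the gas phase comes to 6.9 kcal/mol at B3LYP-D3(BJ)/def2-SVP, 6.7 kcal/mol at B3LYP-D3(BJ)/6-31G(d), 5.5 kcal/mol at B3LYP-D3(BJ)/def2-TZVP, 8.9 kcal/mol at M06-2X/6-311+G(d,p) and 9.9 kcal/mol at ωB97M-V/def2-TZVP.

Read each of these against the level that produced the geometries. Set against B3LYP-D3(BJ)/def2-SVP, B3LYP-D3(BJ)/6-31G(d)//B3LYP-D3(BJ)/def2-SVP moves the barrier, counted from the reactant at its lowest located minimum, by 0.2 kcal/mol, which counts as about the same, both in electronic energy in the gas phase. Take the next comparison: set against B3LYP-D3(BJ)/def2-SVP, B3LYP-D3(BJ)/def2-TZVP//B3LYP-D3(BJ)/def2-SVP lowers the barrier, counted from the reactant at its lowest located minimum, by 1.4 kcal/mol, both in electronic energy in the gas phase. In the third comparison, set against B3LYP-D3(BJ)/def2-SVP, M06-2X/6-311+G(d,p)//B3LYP-D3(BJ)/def2-SVP raises the barrier, counted from the reactant at its lowest located minimum, by 2.0 kcal/mol, both in electronic energy in the gas phase.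

What about a continuum in place of the empty surroundings? Going from the gas phase to a conductor-like polarizable continuum model of acetonitrile at B3LYP-D3(BJ)/def2-SVP, in electronic energy, raises the barrier, counted from the reactant at its lowest located minimum, by 1.8 kcal/mol. Take a second case: going from the gas phase to the SMD (solvation model based on density) continuum model of acetonitrile at B3LYP-D3(BJ)/def2-SVP, in electronic energy, raises the barrier, counted from the reactant at its lowest located minimum, by 2.2 kcal/mol. Take a third: going from the gas phase to the SMD (solvation model based on density) continuum model of toluene at B3LYP-D3(BJ)/def2-SVP, in electronic energy, moves the barrier, counted from the reactant at its lowest located minimum, by 1.0 kcal/mol, which counts as about the same.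

Where does the step lead? Go back to the structures: the product ring holds C7, N1, C2 and C4, with the methyl, aldehyde and dimethylamino groups still in place, and dinitrogen has gone.

The step has a -33.3 kcal/mol reaction energy in electronic energy between the minima at the two ends of the path at B3LYP-D3(BJ)/def2-SVP in the gas phase. The path shows a -35.4 kcal/mol reaction energy in electronic energy between the minima at the two ends of the path at ωB97M-V/def2-TZVP//B3LYP-D3(BJ)/def2-SVP in the gas phase.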